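What has to happen, bond by bond, in `Clc1ccccc1/[CH:5]=[CH:6]\[CH2:1][N:2]=[N+:4]=[N-:8]>>Clc1ccccc1[C@@H:5]([N:8]=[N+:4]=[N-:2])[CH:6]=[CH2:1]`, and what barrier does this step carry?

Two bonds are at stake here: N8-C5, which forms, and N2-C1, which breaks. The step drawn here, read from left to right, is a [3,3]-sigmatropic shift of an allylic azide (Winstein rearrangement). The allyl unit of the reactant runs C1, C6, C5. C1 is a methylene carbon that carries the azide through N2. The nitrogen chain runs N2, N4, N8, with the formal positive charge on N4 and the formal negative charge on the terminal atom N8. C6 bears one hydrogen and is joined to C5 by a double bond. C5 bears one hydrogen and an ortho-chlorophenyl ring, and the ring and C1 are drawn cis across that double bond. In the product, C5 is a stereocentre bearing hydrogen, the ring, C6 and the azide through N8, and N2 is the terminal nitrogen with the formal negative charge. C1-C6 rises to a double bond and C6-C5 drops to a single bond, which makes C1 the methylene end of a vinyl group.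

On geometries from B3LYP-D3(BJ)/def2-SVP throughout: electronic energies in the gas phase, with barriers from the reactant at its lowest located minimum. From B3LYP/def2-SVP to B3LYP-D3(BJ)/def2-SVP this step's barrier goes from 30.8 kcal/mol to 27.5 kcal/mol: by -3.3 kcal/mol. That move has a median of -2.7 kcal/mol in its class (71 steps computed alike) and runs from -3.1 kcal/mol to -2.0 kcal/mol in eight of ten: this step lies under the lower end of that span. For a next step of this class computed alike, add the class's median to its barrier at B3LYP/def2-SVP and allow 0.7 kcal/mol either way for the barrier at B3LYP-D3(BJ)/def2-SVP: it held in eight of ten or more of these steps. For this step the sum of 30.8 kcal/mol and the median is 28.1 kcal/mol; the barrier at B3LYP-D3(BJ)/def2-SVP is 27.5 kcal/mol, 0.6 kcal/mol away, within the allowance; without the median the distance is 3.3 kcal/mol; the allowance is the greater distance from the median to an end of the span, so a step past the end nearer the median may still lie within it. This step is itself among the 71 steps counted.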